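A: The forecaster could see the structures and the bonds that change, and it could see no length and no energy from the calculation.

B: Then let us put the same drawing in front of us.

A: The step as drawn is `C(c1c[nH]c2c1cccc2)[C@@H]1[C@H]([C@](OCC(F)(F)F)([NH2+:6]CCC)[O-:5])N(CC1)C(c1cc2c(cccc2)cc1)=O.[c:9]1(=[O:7])cccc[nH:4]1>>c12c(c[nH]c2cccc1)C[C@H]1CCN([C@H]1[C@@]([NH:6]CCC)(OCC(F)(F)F)[OH:5])C(c1cc2ccccc2cc1)=O.c1c[c:9]([n:4]cc1)[OH:7]`.

In kind, the step is a proton relay through 2-pyridone that turns a zwitterionic tetrahedral adduct into the neutral form.

B: What can anyone read off that drawing?

A: In the substrate, N6 bears H6 and a positive charge. O5 bears a negative charge and is bonded to the same carbon as N6. That carbon also bears a trifluoroethoxy group and a five-membered ring. In the pyridone, H4 is bonded to N4, and O7 is bonded to C9. Two bonds form, O5-H4 and H6-O7, and two break, N6-H6 and N4-H4. O7-C9 turns into a single bond.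

B: What did the forecaster make of the energy?

A: The forecaster reasoned that the separated charges should be badly unstabilized in the gas phase, so neutralization should be strongly downhill. It expected a very basic alkoxide to pull strongly on H4. The forecaster argued that the intrinsic barrier to moving protons between electronegative atoms in a preorganized ring should be small. It concluded that the driving force should make that barrier smaller still.

B: And the two stretched bonds?

A: The forecaster expected H4 to be substantially stretched from N4, because the basicity difference should be greatest there. It reasoned that this should make O7 basic enough to pull on H6. H6 should remain closer to N6, with O7 at a short contact.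

B: How high is the climb, then?

A: Behind energies and structures stands OrbMol v2, a neural network potential. The measure is gas-phase free energy (low modes after Grimme, 298 K, 1 atm), from the starting minimum; at the reactant end the molecules lie together as one complex. The computation shows a barrier of 3.0 kcal/mol. The blind forecast of 3.0 kcal/mol for the barrier was right to the printed digit. The start is one located arrangement of the partners, in one conformer, which need not be the lowest.

B: What happens on the substrate?

A: The optimised structures have N6-H6 measuring 1.05 Å at the reactant end of the path and N6-H6 measuring 1.13 Å in the transition structure. At O5 they show O5-H4 measuring 1.12 Å at the saddle point and O5-H4 measuring 1.00 Å at the path's product end.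

B: Can we describe those bonds by anything beyond length?

A: The Wiberg bond orders were computed with GFN2-xTB. On the substrate side there is O5-H4 with a bond order of 0.55 at the transition state and N6-H6 with a bond order of 0.64. On the pyridone side there is N4-H4 with a bond order of 0.31 and H6-O7 with a bond order of 0.24, along with O7-C9 with a bond order of 1.36.

B: Now the lengths on the pyridone, beginning with N4.

A: Its bond to H4 appears as N4-H4 measuring 1.05 Å at the start of the path and N4-H4 measuring 1.39 Å at the transition state. The forecast of 1.30 Å for N4-H4 turned out 0.09 Å too short.

B: And O7?

A: Here one finds H6-O7 of length 1.00 Å at the path's end and H6-O7 measuring 1.42 Å in the transition structure. The guess of 1.50 Å for H6-O7 proved 0.08 Å too long. The potential aims to copy ωB97M-V in def2-TZVPD. The energy of the saddle point was lowered by three tenths of a kcal/mol, to match DFT on similar steps. The drawing leaves out a hydrogen bond from a hydrogen on nitrogen of the substrate to a carbonyl oxygen of the substrate, present at all three points.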